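`[CH:2]#[N+:7][NH-:5].COC(OC)[C:1]#[CH:3]>>COC(OC)[c:1]1[cH:2][n:7][nH:5][cH:3]1`

`[CH:2]#[N+:7][NH-:5].Fc1c(F)c(F)c([C:1]#[CH:3])c(F)c1F>>Fc1c(F)c(F)c(-[c:1]2[cH:2][n:7][nH:5][cH:3]2)c(F)c1F`

The two reactions drawn here belong to one class: read from left to right, each is a 1,3-dipolar cycloaddition of a nitrile imine to an alkyne.

Both reactions start from one and the same nitrile imine, and both alkynes end in the same way. In the nitrile imine, C2 carries a hydrogen and a triple bond to N7, N7 bears a formal positive charge, and N5, bonded to N7, carries a hydrogen and a formal negative charge. In each alkyne, C3 is a terminal carbon with a hydrogen, joined by a triple bond to C1. Two bonds form in both reactions: C2-C1 and N5-C3. None breaks as drawn: N7-N5 links the same two atoms throughout, and the triple bonds C2-N7 and C1-C3 appear in the product as ring bonds between the same atoms. The five-membered ring runs C1, C2, N7, N5, C3 and back to C1, and the formal charges are gone from the drawing. The one group that differs sits on C1, an atom that gains a bond in the reaction. In the dimethoxymethyl member, C1 bears a carbon with one hydrogen and two methoxy groups. In the pentafluorophenyl member, C1 bears a six-membered carbon ring whose remaining five positions each carry fluorine. Each product is a pyrazole with a hydrogen on N5, hydrogens on C2 and C3, and the varied group on C1, between C2 and C3.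

The barriers are given in electronic energy, in the gas phase; no lower barrier is named where the two lie within 1.0 kcal/mol; the zero of both barriers is the separated molecules; the energies at both levels rest on the geometries optimised at B3LYP-D3(BJ)/def2-SVP. At B3LYP-D3(BJ)/def2-SVP one finds a barrier of 3.6 kcal/mol for the dimethoxymethyl member and of 5.2 kcal/mol for the pentafluorophenyl member; the gap is 1.6 kcal/mol, and the lower barrier is the dimethoxymethyl member's. At B3LYP-D3(BJ)/def2-TZVP the calculation gives 6.1 kcal/mol for the dimethoxymethyl member and 7.7 kcal/mol for the pentafluorophenyl member; between the two lies a gap of 1.6 kcal/mol, the dimethoxymethyl member being the lower. The dimethoxymethyl member's barrier moves by +2.5 kcal/mol from B3LYP-D3(BJ)/def2-SVP to B3LYP-D3(BJ)/def2-TZVP, the pentafluorophenyl member's by +2.5 kcal/mol: taken as the pentafluorophenyl member's barrier less the dimethoxymethyl member's, the gap is +1.6 kcal/mol before the change and after, the same to the tenth. Taking the counted pairs of the class together, 107 pairs of 111 reactions, the median size of a barrier's move is 2.2 kcal/mol, that of a gap's move 0.3 kcal/mol; 0.5 kcal/mol or less is the move of eight gaps in ten; where the gap is called at B3LYP-D3(BJ)/def2-SVP, in 50 pairs, the order holds at B3LYP-D3(BJ)/def2-TZVP in 40, turns in none and is too close to call in 10; this pair is among those counted. Where a further pair of the class comes in, the gap at B3LYP-D3(BJ)/def2-TZVP is usually found within 0.5 kcal/mol of the gap at B3LYP-D3(BJ)/def2-SVP; a single barrier is another matter: its median move, 2.2 kcal/mol, is at least twice the gap's, 0.3 kcal/mol; these numbers leave aside how near either level comes to the truth. This pair's own move of the gap, 0.0 kcal/mol, lies within the 0.5 kcal/mol that covers eight cases of ten; and the order stands: the lower barrier is the dimethoxymethyl member's at B3LYP-D3(BJ)/def2-SVP and at B3LYP-D3(BJ)/def2-TZVP.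

How often such an estimate holds was counted on some computed cases of the class; for further cases it may hold less often.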